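`O=[C:5]=[CH:8]Br.FC(F)[CH:3]=[O:1]`

Bonds to make: C8-C3 forms between the end carbon of one molecule and the formyl carbon of the other, and C5-O1 forms between the central carbon of that first molecule and the formyl oxygen. In the same step, C8-C5 drops to a single bond and C3-O1 drops to a single bond. The whole change, with labels: `O=[C:5]=[CH:8]Br.FC(F)[CH:3]=[O:1]>>O=[C:5]1[C@H:8](Br)[C@H:3](C(F)F)[O:1]1`.

Now the two molecules. One is bromoketene, `O=[C:5]=[CH:8]Br`. Its C5 has two double bonds, one to an unlabelled oxygen and one to C8, and carries no other group. C8 is the end carbon and bears one bromine and one hydrogen. The other is difluoroacetaldehyde, `FC(F)[CH:3]=[O:1]`. Its C3 is the formyl carbon, double-bonded to O1, and it bears one hydrogen and a difluoromethyl group. The carbon of that group carries two fluorines and one hydrogen, and none of its bonds changes as drawn.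

The two molecules join into one, and every atom of both is still there. The product, `O=C1O[C@@H](C(F)F)[C@H]1Br`, is a cyclic ester with a four-membered ring made of three carbons and one oxygen. With labels, `O=[C:5]1[C@H:8](Br)[C@H:3](C(F)F)[O:1]1`, the ring runs O1, C5, C8, C3 and back to O1. C5 is now the carbonyl carbon, still double-bonded to the unlabelled oxygen, which stands outside the ring, and singly bonded to the ring oxygen O1. The bromine stays on C8, next to that carbonyl carbon, and C8 keeps its hydrogen. The difluoromethyl group stays on C3, next to the ring oxygen, and C3 keeps its hydrogen too. Bromine and difluoromethyl therefore end up on neighbouring ring carbons, and the product is drawn with a defined configuration at both C8 and C3.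

As drawn, this reaction is a [2+2] cycloaddition of a ketene with a carbonyl compound to a beta-lactone; a card of that class is counted over 36 such reactions that we have computed ourselves, each with a path that joins its two ends; all of them pair a monosubstituted ketene with an aliphatic aldehyde, and vary in the group on the ketene's end carbon and in the group that bears the formyl group. At ωB97M-V/def2-TZVP//B3LYP-D3(BJ)/def2-SVP in the gas phase, all energies are electronic; a barrier counts from the separated molecules. The card's barriers have a median of 17.1 kcal/mol; eight of ten lie between 11.7 kcal/mol and 22.3 kcal/mol. How far such an estimate carries, the members show: left out in turn and given the median of the others, they are missed by 3.3 kcal/mol on the mean; for 44% of them the estimate lies within two kcal/mol. The card's estimate for this reaction, made without it, comes to 17.0 kcal/mol. The barrier from the calculation itself is 18.5 kcal/mol. That lies inside the span of the card's middle eight tenths. The estimate is 1.5 kcal/mol too low; this miss is smaller than the card's mean error, 3.3 kcal/mol. At the saddle point, for C8-C3 eight of ten of the card's reactions have 2.17 Å to 2.48 Å, the card estimates 2.31 Å, and the calculation gives 2.18 Å; for C5-O1 eight of ten of the card's reactions have 1.66 Å to 1.99 Å, the card estimates 1.87 Å, and the calculation gives 1.96 Å. As judged by how far its bonds have changed, the saddle point is early.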